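The one bond that has to be made in `CC/[N:2]=[CH:7]/[CH:3]=[N+:6]=[N-:9]>>CC[n:2]1[cH:7][cH:3][n:6][n:9]1` is N2-N9, and none is drawn as breaking. As drawn, from left to right, this step is a ring closure of an alpha-diazoimine to a 1,2,3-triazole. The reactant is an open chain running N2, C7, C3, N6, N9. N2 carries the ethyl group and is joined to C7 by a double bond. C7 and C3 each bear one hydrogen and are linked by a single bond. C3 is doubly bonded to N6, which carries the formal positive charge, and N6 is doubly bonded to the terminal N9, which carries the formal negative charge. The product is a neutral five-membered ring of two carbon atoms and three nitrogen atoms in a row. Its new bond is N2-N9, and N2 keeps the ethyl group. Written with alternating bonds, N2-C7 and C3-N6 drop to single bonds and C7-C3 rises to a double bond. Both barriers are electronic energies in the gas phase, counted from the reactant at its lowest located minimum, on geometries from B3LYP-D3(BJ)/def2-SVP. This step's barrier is 7.7 kcal/mol at B3LYP-D3(BJ)/def2-SVP and 8.9 kcal/mol at B3LYP-D3(BJ)/def2-TZVP: it moves by +1.2 kcal/mol. For that change the class's median is +1.0 kcal/mol over 80 steps computed alike; eight of ten lie between +0.5 kcal/mol and +1.3 kcal/mol; this step lies inside that span. What carries over to a next step computed alike is the barrier at B3LYP-D3(BJ)/def2-SVP plus the class's median, with an allowance of 0.5 kcal/mol, as an estimate of the barrier at B3LYP-D3(BJ)/def2-TZVP: in the class itself that held for eight of ten or more of the steps. Taken as it is, this step's barrier at B3LYP-D3(BJ)/def2-SVP misses the one at B3LYP-D3(BJ)/def2-TZVP by 1.2 kcal/mol; the class's median added gives a sum of 8.7 kcal/mol, 0.2 kcal/mol away: within the allowance. This step is one of the 80 steps counted.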